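I start with what hangs on the atoms that have to react, in the step as drawn: `Clc1ccccc1[C:8]#[N+:4][O-:1].CO[C:5]#[C:2]C>>CO[c:5]1[o:1][n:4][c:8](-c2ccccc2Cl)[c:2]1C`. On the left partner, C8 carries a benzene ring with a chlorine on the ring position next to the attachment point. C8 is triple-bonded to N4, which bears a positive charge, and N4 carries O1, which bears a negative charge. On the alkyne, C5 carries a methoxy group through its oxygen, and C2 carries a methyl group. The drawing pairs the ends in one way only: C2, with its methyl group, is joined to C8, and C5, with its methoxy group, is joined to O1. So two new bonds are needed, C8-C2 and O1-C5. In the product the chlorophenyl ring stays on C8, the methyl group stays on C2, and the methoxy group stays on C5, which now has O1 as a neighbour. The step drawn here, read from left to right, is a 1,3-dipolar cycloaddition of a nitrile oxide to an alkyne. At the saddle point the reacting atoms form a ring of five atoms.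

For anyone planning this step, the open questions are plain. How high is the barrier on the way to those two bonds? And how far does that number differ from one level to another? The saddle point and the minima on both sides were optimised at B3LYP-D3(BJ)/def2-SVP, and three other levels are single points on those same structures. Energies are given in electronic energy at B3LYP-D3(BJ)/def2-SVP in the gas phase and a barrier is counted from the separated molecules, unless something else is named.

Take the three levels by name, starting with the one that carries the same letters as the geometry's own, then the two that carry other names. Starting there, in electronic energy in the gas phase, the change from B3LYP-D3(BJ)/def2-SVP to B3LYP/6-31G(d)//B3LYP-D3(BJ)/def2-SVP raises the barrier, counted from the separated molecules, by 7.1 kcal/mol. Next in line, in electronic energy in the gas phase, the change from B3LYP-D3(BJ)/def2-SVP to M06-2X/6-311+G(d,p)//B3LYP-D3(BJ)/def2-SVP raises the barrier, counted from the separated molecules, by 5.4 kcal/mol. For the last of the three, in electronic energy in the gas phase, the change from B3LYP-D3(BJ)/def2-SVP to ωB97X-D/def2-TZVP//B3LYP-D3(BJ)/def2-SVP raises the barrier, counted from the separated molecules, by 7.5 kcal/mol.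

What, then, are the barriers themselves? They come in the same order of levels, with the geometry's own level at the head of the list. One set of structures, the saddle point and the minima on both sides as optimised at B3LYP-D3(BJ)/def2-SVP, gives a barrier in electronic energy above the separated molecules in the gas phase of 10.0 kcal/mol at B3LYP-D3(BJ)/def2-SVP, 17.1 kcal/mol at B3LYP/6-31G(d), 15.4 kcal/mol at M06-2X/6-311+G(d,p) and 17.5 kcal/mol at ωB97X-D/def2-TZVP.

Now the other end of the path, the product set against the two starting molecules. For the geometry's own level, the calculation has a reaction energy of -87.3 kcal/mol between the separate, relaxed molecules of the two sides, in electronic energy at B3LYP-D3(BJ)/def2-SVP in the gas phase. The single point named first comes to a reaction energy of -83.1 kcal/mol between the separate, relaxed molecules of the two sides, in electronic energy at B3LYP/6-31G(d)//B3LYP-D3(BJ)/def2-SVP in the gas phase. The next one brings a reaction energy of -88.8 kcal/mol between the separate, relaxed molecules of the two sides, in electronic energy at M06-2X/6-311+G(d,p)//B3LYP-D3(BJ)/def2-SVP in the gas phase. The last of the three has a reaction energy of -88.3 kcal/mol between the separate, relaxed molecules of the two sides, in electronic energy at ωB97X-D/def2-TZVP//B3LYP-D3(BJ)/def2-SVP in the gas phase.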